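The cyclobutyl member is drawn as `C[C@:5]1(C2CCC2)[CH:9]=[CH:3][CH2:8][S:1]1(=O)=O>>C/[C:5](C1CCC1)=[CH:9]\[CH:3]=[CH2:8].O=[S:1]=O`, and the 4-methoxyphenyl member as `COc1ccc([C@:5]2(C)[CH:9]=[CH:3][CH2:8][S:1]2(=O)=O)cc1>>COc1ccc(/[C:5](C)=[CH:9]/[CH:3]=[CH2:8])cc1.O=[S:1]=O`. As drawn, from left to right, either reaction is a cheletropic loss of sulfur dioxide from a 3-sulfolene to a diene.

The single change between the two structures is the group on C5: a cyclobutyl ring in the cyclobutyl member, a 4-methoxyphenyl group in the 4-methoxyphenyl member. Each starting molecule is a five-membered ring of four carbons and one sulfur, and the sulfur carries two oxygens, each on a double bond. The atoms of the ring stand in the order S1, C5, C9, C3, C8 and back to S1. C9-C3 is the double bond of the ring, and C8 is a methylene carbon. C5 is bonded to S1, C9, a methyl group and the varied group. That places the varied group directly on an atom that loses a bond: C5-S1 breaks in both members, and C8-S1 breaks as well. The cyclobutyl ring is joined to C5 through one ring carbon. The 4-methoxyphenyl group is joined to C5 through a carbon of its benzene ring, and its methoxy group stands on the ring carbon opposite. C5-C9 rises to a double bond, C3-C8 rises to a double bond, and C9-C3 drops to a single bond. S1 leaves with its two oxygens as sulfur dioxide. The other product is an open-chain diene, with a methylene end at C8 and, at the other end, C5 carrying the methyl group and the varied group.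

The numbers compared are barriers at B3LYP-D3(BJ)/def2-SVP in the gas phase; gaps of 1.0 kcal/mol or less are left uncalled; a barrier means, for both members, the height above the reactant at its lowest located minimum; both kinds of energy rest on the geometries computed at B3LYP-D3(BJ)/def2-SVP, and the harmonic frequencies are computed there too; a free energy here means 298.15 K and an ideal gas at 1 atm for every molecule. In electronic energy, the cyclobutyl member has a barrier of 20.5 kcal/mol and the 4-methoxyphenyl member one of 17.2 kcal/mol; the gap is 3.3 kcal/mol, and the lower barrier is the 4-methoxyphenyl member's. The cyclobutyl member comes to a barrier of 17.4 kcal/mol in free energy, the 4-methoxyphenyl member to one of 14.4 kcal/mol; the 4-methoxyphenyl member's is the lower by 3.0 kcal/mol. Going from electronic energy to free energy, the barrier of the cyclobutyl member moves by -3.1 kcal/mol, that of the 4-methoxyphenyl member by -2.8 kcal/mol; taken as the 4-methoxyphenyl member's barrier less the cyclobutyl member's, the gap is -3.3 kcal/mol in electronic energy and -3.0 kcal/mol in free energy, a move of 0.3 kcal/mol. Taking the counted pairs of the class together, 438 pairs of 294 reactions, barriers move by 2.5 kcal/mol in the median, gaps by 0.5 kcal/mol, each taken without its sign; in eight of ten pairs the gap moves by 1.2 kcal/mol at most; the order that is called in electronic energy, in 266 pairs, stands in free energy in 220, is turned round in none and is too close to call in 46; the count takes in this pair too. Should a further pair of this class come up, the gap in electronic energy carries over to free energy as it is, within 1.2 kcal/mol in eight cases of ten; a barrier by itself moves by 2.5 kcal/mol in the median, at least twice as far as a gap (0.5 kcal/mol); what is counted is what the change of the kind of energy does to a pair's gap, not the error of the harmonic treatment. Here the gap moves by 0.3 kcal/mol, which is within the allowance of 1.2 kcal/mol; the 4-methoxyphenyl member has the lower barrier in electronic energy and in free energy alike: the order holds.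

How often such an estimate holds was counted on some computed cases of the class; for further cases it may hold less often.

On the same geometries the more reliable ωB97M-V/def2-TZVP gives electronic barriers of 35.3 kcal/mol for the cyclobutyl member and 31.8 kcal/mol for the 4-methoxyphenyl member.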